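Take the drawing as it stands: `N#C[C:2]1=[C:6](C#N)[C@@H:5]2[CH2:9][CH2:1][C@H:7]1[CH:8]=[C:4]2c1ncco1>>N#C[c:2]1[c:6](C#N)[cH:5][c:4](-c2ncco2)[cH:8][cH:7]1.[CH2:9]=[CH2:1]`. Two neighbours in the ring, C2 and C6, each carry a cyano group and share a double bond. C4 carries the oxazole ring and shares a double bond with C8, which bears only hydrogen. C5 stands between C6 and C4. C7 stands between C2 and C8. C9 and C1 form the two-carbon bridge that links C5 to C7. The bonds drawn to break are C5-C9 and C7-C1. C9 and C1 leave as ethylene, and the remaining ring carbons end up in a benzene ring. As drawn, from left to right, this step is a retro-Diels-Alder loss of an alkene from a bicyclooctadiene to an arene.

The forecaster reasoned that the oxazole on C4 would add conjugation next to C5. It reasoned that C5-C9 should therefore loosen ahead of C7-C1. The forecaster pictured a single concerted motion with no intermediate, so the path should run in one stage. The forecaster argued that gaining the benzene ring would release much energy, and that this should make the transition state early. It reasoned that the new ring and the cyano groups should lower the barrier. It reasoned that the bonds at C5 and C7 would still be strong single bonds. The forecaster judged the height of the barrier from those two arguments.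

Each claim can be put to the calculation. Barriers are counted from the minimum at the reactant end of the path; unless something else is named they are given in electronic energy, in the gas phase, at B3LYP-D3(BJ)/def2-SVP. Bond orders are Wiberg bond orders in the IAO basis.

Where does the transition state lie? The transition state comes at 46% of the stretch of the path in which the bonds change. The blind forecast that the transition state would be early does not hold: judged by how far the bond changes have come at the transition state, 53% on average (under 40% early, over 60% late), the transition state is central; the per cent of the stretch says where it lies on the way, which is another measure.

What do C5-C9 and C7-C1 look like at that point? At 46% of the stretch of the path in which the bonds change the electronic energy at B3LYP-D3(BJ)/def2-SVP in the gas phase is 31.0 kcal/mol above the minimum at the reactant end of the path, with C5-C9 at 2.08 Å (bond order 0.47), C7-C1 at 2.16 Å (0.43).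

Which of C5-C9 and C7-C1 reaches its midpoint sooner? C5-C9 is half changed at 46% of the stretch of the path in which the bonds change; C7-C1 is half changed at 43% of that stretch. The blind forecast that C5-C9 would change before C7-C1 along the path stays open: the calculation does not settle it.

How high is that climb? The climb comes out as a 36.9 kcal/mol barrier in electronic energy above the minimum at the reactant end of the path at ωB97M-V/def2-TZVP//B3LYP-D3(BJ)/def2-SVP in the gas phase. The path itself has a 31.0 kcal/mol barrier in electronic energy above the minimum at the reactant end of the path at B3LYP-D3(BJ)/def2-SVP in the gas phase. The blind forecast of 30.0 kcal/mol for the barrier in electronic energy above the minimum at the reactant end of the path at B3LYP-D3(BJ)/def2-SVP in the gas phase lies 1.0 kcal/mol under the calculated value and counts as a hit.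

And does anything interrupt the path between its two ends? The blind forecast that the path would run in one stage holds: the path has a single stage.

What remains of C5-C9 and C7-C1 further along? At 99% of the stretch of the path in which the bonds change the electronic energy at B3LYP-D3(BJ)/def2-SVP in the gas phase is 12.7 kcal/mol above the minimum at the reactant end of the path, with C5-C9 at 2.61 Å (bond order 0.06), C7-C1 at 2.66 Å (0.05). At 99% of that stretch the path is not yet at its end: the energy there lies 11.8 kcal/mol above the minimum at the product end of the path. The calculation gives a reaction energy of 0.9 kcal/mol in electronic energy between the minima at the two ends of the path at B3LYP-D3(BJ)/def2-SVP in the gas phase. At this level and between these minima the step is about thermoneutral, so the large release of energy that the forecaster expected does not appear.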